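The drawn reaction is `CSc1ncnc2c([C@@H]3O[C@H](CO)C[C@H]3[OH:5])n[nH]c12.CC(C)[C:8](=O)[n+:1]1ccc(N2CCCC2)cc1.C[C:4](=O)[O-:7]>>CSc1ncnc2c([C@@H]3O[C@H](CO)C[C@H]3[O:5][C:8](=O)C(C)C)n[nH]c12.C[C:4](=O)[OH:7].c1c[n:1]ccc1N1CCCC1`. The change drawn is an acyl transfer from an acyl pyridinium ion to an alcohol, with a carboxylate taking the proton. In the substrate, a ring of five atoms, one of them oxygen, carries a hydroxymethyl group and a fused nitrogen heterocycle. The secondary hydroxyl group on that ring holds O5 and H5. In the isobutyryl pyrrolidinopyridinium, the carbonyl carbon C8 is bonded to the ring nitrogen N1, which bears the formal positive charge. The acetate bears the formal negative charge on O7, and C4 is its carboxylate carbon. As drawn, O5-C8 forms and C8-N1 breaks, while O5-H5 breaks and H5-O7 forms. The products are the isobutyrate ester at O5, acetic acid and the neutral pyrrolidinopyridine.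

The forecaster saw the structures, the changing bonds, the method and what was asked, but no number. The forecaster pictured the reactants in gas phase as a tightly bound contact ion pair. The forecaster thought that the contact between the alcohol and the acetate would polarise O5-H5. It reasoned that the barrier would be counted from this well-stabilised arrangement. Acetate would have to shift from its favourable electrostatic position near the pyridinium ring. The heteroaryl substituent beside the hydroxyl group and the branching of the isobutyryl group were both expected to add some cost. A very good pyridinium leaving group and the collapse of charge should help. The electron-donating pyrrolidine group should make the acyl carbon somewhat less electrophilic and the pyridine a slightly poorer leaving group. The forecaster judged these opposing terms and named a figure for the barrier.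

The proton received separate reasoning. The forecaster reasoned that acetate would be a weaker base than a free alkoxide, so the proton should not move fully until O5 had substantial bonding to C8. Rising positive character on O5 should push H5 toward O7. It expected H5 to lie closer to O7 than to O5 at the transition state, and it guessed a length for H5-O7 and for O5-H5.

The source of both geometries and energies is OrbMol v2 (a neural network potential). The potential was trained to match ωB97M-V/def2-TZVPD. A small network taught on like steps at the potential's target DFT level adjusted the electronic energies and left the geometries unchanged. Gas-phase electronic energy is meant, counted from the starting minimum; at the start of the path the molecules lie together as one complex.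

How high is the step? The computation shows a barrier that comes to 12.7 kcal/mol, and the blind guess of 13.0 kcal/mol for the barrier proved 0.3 kcal/mol too high. The step as drawn comes with an energy change of -12.0 kcal/mol from start to end of the path, with the products together as one complex. Only one starting arrangement and conformer of the partners was followed.

The geometry comes next. The two bonds that must break appear with C8-N1 measuring 1.47 Å at the path's reactant end and O5-H5 measuring 1.00 Å at the start of the path. The exchange at C8 shows O5-C8 of length 1.99 Å at the saddle point and C8-N1 measuring 1.53 Å in the transition state. The ester linkage comes to O5-C8 measuring 1.37 Å at the product end of the path.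

GFN2-xTB yielded the Wiberg bond orders. The exchange at C8 carries an O5-C8 bond order of 0.30 at the saddle point beside a C8-N1 bond order of 0.83. The acetate unit has a C4-O7 bond order of 1.31. Around the proton, the computed structure has an H5-O7 bond order of 0.46 and an O5-H5 bond order of 0.36.

The proton's new bond has H5-O7 of length 0.98 Å at the path's product end. Its counterpart in the saddle structure shows H5-O7 of length 1.19 Å at the transition state, and the guess of 1.13 Å for H5-O7 came out 0.06 Å too short. The bond to the alcohol oxygen has O5-H5 measuring 1.23 Å at the transition state, and the guess of 1.32 Å for O5-H5 lay 0.09 Å too long. Zero-point energy is missing from the electronic energies, while a hydrogen moves in this step. The path ends with the pyridine off the carbon, and a shallow adduct in between cannot be ruled out at the reference level.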